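Which groups sit at the reacting atoms of `CC(C)(C)/[C:2](=[CH:7]/[CH:9]=[N:1]/C)[O:6][C:4](C)=O>>CC(C)(C)[C:2](/[CH:7]=[CH:9]\[N:1](C)[C:4](C)=O)=[O:6]`? The step drawn here, read from left to right, is a 1,5-shift of an acyl group from oxygen to nitrogen.

What is the molecule on the left? N1 carries a methyl group and a double bond to C9, and C9 carries one hydrogen. C7 also carries one hydrogen, with a single bond to C9 and a double bond to C2. C2 bears a tert-butyl group and O6, and O6 is the ester oxygen of an acetyl group whose carbonyl carbon is C4. This reactant is an imine and an enol acetate in one molecule, and N1 and O6 stand at the two ends of a chain of five atoms: N1, C9, C7, C2, O6.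

What is the molecule on the right? N1 now bears the methyl group, C9 and the acetyl carbon C4, which makes it an amide nitrogen. C2 is a ketone carbon between the tert-butyl group and C7.

Which bonds are new, and which are gone? N1-C4 is the new bond on the product side, and O6-C4 is gone.

What becomes of the chain? C2-O6 rises to a double bond, and C9-C7 rises to a double bond. N1-C9 drops to a single bond, and C7-C2 drops to a single bond.

All energies are electronic energies in the gas phase; a reaction energy is the difference between the reactant and the product, each at its lowest located minimum; one set of geometries, optimised at B3LYP-D3(BJ)/def2-SVP, serves both levels. For this step the calculation gives a reaction energy of -11.6 kcal/mol at B3LYP-D3(BJ)/def2-SVP and of -9.2 kcal/mol at ωB97M-V/def2-TZVP; that is a shift of +2.4 kcal/mol. Among the 156 steps counted for this class, the same change of level shifts the reaction energy by +2.6 kcal/mol in the median, by +0.7 kcal/mol to +3.4 kcal/mol in eight of ten; this step, one of those counted, lies inside that span. As to a further step of the class, the estimate of the reaction energy at ωB97M-V/def2-TZVP is the value at B3LYP-D3(BJ)/def2-SVP plus 2.6 kcal/mol, give or take 1.9 kcal/mol, that span's farthest reach from its median; it is the shift's spread that the margin measures: how near either level comes to the true value is another matter. This step by the rule: -11.6 kcal/mol plus 2.6 kcal/mol comes to -9.0 kcal/mol; the value computed at ωB97M-V/def2-TZVP is -9.2 kcal/mol, 0.2 kcal/mol away, inside the margin.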